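How far along its path does the saddle point of the step below lie, and where does that place the step among others of its class?

At the reactant end of the path, before any bond has started to change, there is one molecule, `O=C1[C@H]2CC[C@@H]1C=C2c1cccnc1`, and the reaction as drawn is `c1cncc([C:7]2=[CH:8][C@H:5]3CC[C@@H:9]2[C:4]3=[O:1])c1>>[O+:1]#[C-:4].c1cncc([C:7]2=[CH:9]CC[CH:5]=[CH:8]2)c1`. As drawn, from left to right, this step is a cheletropic loss of carbon monoxide from a cyclic ketone to a diene.

The reactant is a bridged bicyclic ketone with seven carbons in its framework. Its carbonyl carbon, C4, carries O1 and is bonded to two ring carbons, C5 and C9. C4 is a bridge of one atom between those two carbons. Two further bridges link C5 and C9: a chain of two methylene groups, and the alkene unit of C7 and C8, with C5 bonded to C8 and C9 bonded to C7. The ring through C4, C5, C8, C7 and C9 has five members, and the ring through C5, C8, C7, C9 and the two methylene carbons has six.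

The groups on these atoms are few. C7 bears a pyridine ring, joined through a carbon meta to the ring nitrogen, and carries no hydrogen. C8 bears one hydrogen. C5 and C9 each bear one hydrogen and one methylene group. The two carbons that hold the carbonyl group differ as drawn: C9 stands next to the alkene carbon with the pyridine ring, and C5 stands next to the alkene carbon with the hydrogen.

Two bonds break, C5-C4 and C9-C4. These two breaks release C4 and O1 as carbon monoxide, drawn with a triple bond, a positive formal charge on O1 and a negative one on C4. C4-O1 goes from the double bond drawn in the ketone to that triple bond. In the remaining ring, C5-C8 rises to a double bond, C7-C9 rises to a double bond, and C8-C7 drops to a single bond. Nothing in this step joins two atoms that were unbonded in the reactant. The product ring is the diene `[CH:5]1=[CH:8][C:7](c2cccnc2)=[CH:9]CC1`, a six-membered ring of C7, C9, the two methylene carbons, C5 and C8. The pyridine ring stays on C7, which is now an inner carbon of the diene, between C9 and C8. The two methylene groups and the pyridine ring are the same on both sides of the arrow.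

How far a bond has come means the share that it has made of its change in Wiberg bond order between the path's two ends; energies are electronic, at B3LYP-D3(BJ)/def2-SVP, in the gas phase, counted from the minimum at the reactant end of the path. 34.8 kcal/mol up to the saddle point, +8.2 kcal/mol from end to end of the path. At the saddle point C5-C4 measures 2.17 Å (bond order 0.35) and C9-C4 measures 2.04 Å (bond order 0.43). On the mean the two breaking bonds have come 57% of their way at the saddle point; the 333 steps of its class computed alike show a median of 58%, eight of ten between 56% and 60%: this step lies at the lower edge of that span, within a point of its end. Of these steps the half with a reaction energy of +28.4 kcal/mol or under has its saddle points at a median of 57%, the other half at 58%: within a point of each other: in this class the two halves do not part; this step is of the less uphill half. Three classes, computed alike and ordered by their median reaction energies, each with that median and, behind it, the median of how far the bonds have come at its saddle points: 57 steps of the kind a 1,3-dipolar cycloaddition of an azomethine imine to an alkyne: -58.7 kcal/mol, 24%; 66 steps of the kind a transfer of two hydrogens from formic acid to a carbonyl group, drawn as one step: -17.7 kcal/mol, 42%; this step's own class, 333 steps: +28.4 kcal/mol, 58%. In this step's class the bonds have come within 2 points of the class's median in eight of ten or more of the steps: so much to allow for on a next step of the class.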